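Bonds to make and break in `C=C1[CH:4]([NH:1][C:7](N)=O)[CH:3]1C>>[H]/[N:1]=[CH:4]\C(=C)[CH:3](C)[C:7](N)=O`: C3-C7, C3-C4 and C7-N1, plus C4-N1, which changes its order. A carbon-carbon bond forms, a carbon-carbon bond breaks, a carbon-nitrogen bond breaks and a carbon-nitrogen single bond becomes a double bond: this pattern the step shares with the other members of its class, steps that start from one molecule, all from two public data sets, all recomputed alike. The sorting looks at the changing bonds and at which of them share an atom, at nothing beyond in the molecule; the members hold up to 10 non-hydrogen atoms.

The reactant `C=C1[CH:3](C)[CH:4]1[NH:1][C:7](N)=O` is a methylenecyclopropane: a three-membered ring of C3, C4 and one unlabelled carbon, and that unlabelled carbon carries an exocyclic methylene group through a double bond. C3 bears a methyl group and a hydrogen. C4 bears a hydrogen and N1, the inner nitrogen of a urea unit. N1 carries one hydrogen and the carbonyl carbon C7, and C7 carries the oxygen and a terminal amino group.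

In the step, C3-C4 breaks, which opens the ring. C7-N1 breaks and C3-C7 forms, handing the carbonyl carbon from nitrogen to carbon. C4-N1 rises to a double bond. At the saddle point the reacting atoms C3, C4, N1 and C7 form a ring of four atoms. New in the open-chain product `[H]/[N:1]=[CH:4]\C(=C)[CH:3](C)[C:7](N)=O` are an imine unit at C4 and N1, attached to the unlabelled carbon, and a primary amide at C3, joined through C7.

Electronic energies in the gas phase, barriers from the minimum at the reactant end of the path; both levels on geometries from B3LYP-D3(BJ)/def2-SVP. This step's barrier is 84.1 kcal/mol at B3LYP-D3(BJ)/def2-SVP and 85.7 kcal/mol at ωB97M-V/def2-TZVP: it moves by +1.6 kcal/mol. Eight of ten of the 162 steps of its class computed alike show a move between -2.4 kcal/mol and +4.5 kcal/mol, with a median of +2.0 kcal/mol: this step lies inside that span. A median move of +2.0 kcal/mol is less than the scatter around it: the allowance counts for more than the median; take the barrier at B3LYP-D3(BJ)/def2-SVP of a next step computed alike and add the median of its class; the barrier at ωB97M-V/def2-TZVP should lie within 4.4 kcal/mol of that: of the steps counted, eight of ten or more bear that out. With nothing added this step's barriers at B3LYP-D3(BJ)/def2-SVP and at ωB97M-V/def2-TZVP lie 1.6 kcal/mol apart; adding the median gives 86.1 kcal/mol and leaves 0.4 kcal/mol: within the allowance. This step is one of the 162 steps counted.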